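Notes to self on one cycloaddition, forecast against calculation. What the forecaster could see: the two drawn molecules, the product, the list of bonds that change, the level and the medium. What it could not see: any energy, any length, any bond order.

The structures, as drawn: partner A is `[CH2:5]=[CH:3]/[CH:9]=[CH:4]/OC(C)=O`, which bears C3, C4, C5 and C9, and partner B is `C/[CH:6]=[CH:7]/C#N`, which bears C6 and C7. The whole labelled reaction is `CC(=O)O/[CH:4]=[CH:9]/[CH:3]=[CH2:5].C/[CH:6]=[CH:7]/C#N>>CC(=O)O[C@H:4]1[CH:9]=[CH:3][CH2:5][C@H:7](C#N)[C@H:6]1C`. In partner A the acetoxy group sits on C4, and C5 is the methylene end of the four-carbon chain. In partner B the cyano group sits on C7 and a methyl group on C6. C5-C7 forms and C4-C6 forms, so the product holds a ring of six atoms. Inside that ring C3-C9 rises to a double bond. C5-C3 drops to a single bond, C9-C4 drops to a single bond, and C7-C6 drops to a single bond. The path in question is the exo one, and the reacting atoms make a ring of six atoms at the saddle point.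

Now the forecast. The forecaster reasoned that the acetoxy oxygen would push electron density toward C5 and that the cyano group would leave C6 as the end of partner B hungriest for electrons. It reasoned that the given pairing would then join neither of these two best-suited ends to the other. The forecaster thought that the contact between C4 and C6, both of which carry a substituent, would cost extra. The barrier should therefore come out somewhat above that of a plain unsubstituted combination of this type. On the lengths, the forecaster expected C5-C7 to be the shorter of the new bonds at the saddle point and C4-C6 to be the longer one. The forecaster judged that a moderate degree of bond making and a barrier of that size should go with a central transition state.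

On to the calculation, geometry before energy. The optimised saddle point has a single imaginary frequency of 498i cm-1, and of the stretching of the two forming bonds in the imaginary mode, C5-C7 makes up 50%. How long is the bond from the methylene end? The structure shows C5-C7 measuring 2.30 Å at the transition state. The forecast of 2.15 Å for C5-C7 is 0.15 Å shorter than the calculated value and counts as a hit. The other new bond comes with C4-C6 measuring 2.17 Å. For this contact between the two substituted carbons, the forecast of 2.35 Å for C4-C6 is 0.18 Å longer than the calculated value. Set side by side, C5-C7 at the transition state, 2.30 Å, is longer than C4-C6, 2.17 Å. The forecast that C5-C7 would be the shorter of the new bonds does not hold.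

Next question: what does it cost to get there? A convention to keep in mind when I reread this: the level is ωB97M-V/def2-TZVP//B3LYP-D3(BJ)/def2-SVP in the gas phase and the energies are given in electronic energy, unless something else is named; a barrier is counted from the separated molecules. Splitting the climb into parts, the saddle-point geometry carries an electronic distortion energy of partner A of 20.5 kcal/mol at B3LYP-D3(BJ)/def2-SVP in the gas phase. For the other molecule there is an electronic distortion energy of partner B of 11.7 kcal/mol at B3LYP-D3(BJ)/def2-SVP in the gas phase. Against these stands an electronic interaction energy of -18.3 kcal/mol between the two distorted partners at the transition state at B3LYP-D3(BJ)/def2-SVP in the gas phase. The orbital side is worth a line as well: the gap from the HOMO of partner B to the LUMO of partner A at B3LYP-D3(BJ)/def2-SVP, 6.5 eV, is larger than the gap from the HOMO of partner A to the LUMO of partner B at B3LYP-D3(BJ)/def2-SVP, 4.8 eV. A check on the medium: going from the gas phase to a conductor-like polarizable continuum model of toluene at B3LYP-D3(BJ)/def2-SVP, in electronic energy, moves the barrier, counted from the separated molecules, by 0.4 kcal/mol, which counts as about the same. The functionals spread out somewhat, and I note two of them; one single point yields a barrier of 17.8 kcal/mol in electronic energy above the separated molecules at B3LYP-D3(BJ)/def2-TZVP//B3LYP-D3(BJ)/def2-SVP in the gas phase. Another yields a barrier of 21.4 kcal/mol in electronic energy above the separated molecules at ωB97X-D/def2-TZVP//B3LYP-D3(BJ)/def2-SVP in the gas phase. The reference value for these notes is a barrier of 19.9 kcal/mol in electronic energy above the separated molecules at ωB97M-V/def2-TZVP//B3LYP-D3(BJ)/def2-SVP in the gas phase. The blind forecast of 23.0 kcal/mol for the barrier in electronic energy above the separated molecules at ωB97M-V/def2-TZVP//B3LYP-D3(BJ)/def2-SVP in the gas phase lies 3.1 kcal/mol over the calculated value. The far side of the step lies at a reaction energy in electronic energy between the separate, relaxed molecules of the two sides at ωB97M-V/def2-TZVP//B3LYP-D3(BJ)/def2-SVP in the gas phase that comes to -46.1 kcal/mol.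

Finally, how far along is the saddle point in terms of bonding? A definition for this part: by bond order is meant the Wiberg bond order in the IAO basis, by charge the IAO charge, at B3LYP-D3(BJ)/def2-SVP. For the two new bonds, the bond order of C5-C7 at the transition state, 0.33, and that of C4-C6, 0.38, are about the same. In terms of progress, the two forming bonds have made 36% of their change in bond order on average at the transition state, and the analysis assigns a synchronicity of 0.93 at the transition state. The charge flow between the molecules: partner A has given up 0.08 e of charge at the transition state. As to the course of the path, along the path the bonds change in one stage. Where the saddle point sits: the blind forecast that the transition state would be central does not hold: the transition state is early.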